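You asked: how high is the barrier of this step, given that one saddle point can be quoted as several different numbers?

Start from the drawing: `FC(F)(F)c1ccc(/[CH:6]=[S+:8]/[O-:9])cc1.C[C:4]#[C:1]Br>>C[C:4]1=[C:1](Br)[C@@H:6](c2ccc(C(F)(F)F)cc2)[S:8][O:9]1`. On the left, C6 carries a hydrogen and an aryl ring with a trifluoromethyl group, and it is doubly bonded to S8, which bears O9. In the alkyne, C4 carries a methyl group and C1 carries a bromine.

The step drawn here, read from left to right, is a 1,3-dipolar cycloaddition of a sulfine (a thiocarbonyl oxide) to an alkyne.

C6-C1 and O9-C4 are the two new bonds, and they close a ring of five atoms: C1, C4, O9, S8 and C6. C6-S8 drops to a single bond. C1-C4 is drawn triple on the left and double on the right.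

The forecaster reasoned that a bromoalkyne would be a modest partner for the sulfine. It thought that the sulfine would have to bend considerably at its dipolar unit. The forecaster concluded that this bending would push the barrier up. For the whole step, the forecaster reasoned that two new bonds would replace a carbon-carbon pi bond and a carbon-sulfur pi bond. It expected the oxygen-sulfur bond in the ring to be weak. The forecaster concluded that this weak bond would limit the energy released.

Turn now to the calculation. Energies are given in electronic energy at ωB97M-V/def2-TZVP//B3LYP-D3(BJ)/def2-SVP in the gas phase, unless something else is named, and a barrier is counted from the separated molecules. The calculation arrives at a 17.9 kcal/mol barrier in electronic energy above the separated molecules at ωB97M-V/def2-TZVP//B3LYP-D3(BJ)/def2-SVP in the gas phase. The blind forecast of 23.0 kcal/mol for the barrier in electronic energy above the separated molecules at ωB97M-V/def2-TZVP//B3LYP-D3(BJ)/def2-SVP in the gas phase was 5.1 kcal/mol too high.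

Going through the kinds of energy, next comes an 18.9 kcal/mol barrier in electronic energy with zero-point energy above the separated molecules at ωB97M-V/def2-TZVP//B3LYP-D3(BJ)/def2-SVP in the gas phase. Then comes an 18.4 kcal/mol barrier in enthalpy above the separated molecules at ωB97M-V/def2-TZVP//B3LYP-D3(BJ)/def2-SVP in the gas phase. Free energy enters with a 31.7 kcal/mol barrier in free energy (harmonic, 1 atm) above the separated molecules at ωB97M-V/def2-TZVP//B3LYP-D3(BJ)/def2-SVP in the gas phase. With the low modes treated after Grimme, the count stands at a 32.3 kcal/mol barrier in free energy (low modes after Grimme, 1 atm) above the separated molecules at ωB97M-V/def2-TZVP//B3LYP-D3(BJ)/def2-SVP in the gas phase.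

The standard state says at which concentration a free energy is counted: for dissolved molecules the reference is a fixed molarity, not a fixed gas pressure. On that molar footing the harmonic count comes to a 29.8 kcal/mol barrier in free energy (harmonic, 1 M) above the separated molecules at ωB97M-V/def2-TZVP//B3LYP-D3(BJ)/def2-SVP in the gas phase. The low modes after Grimme give a 30.4 kcal/mol barrier in free energy (low modes after Grimme, 1 M) above the separated molecules at ωB97M-V/def2-TZVP//B3LYP-D3(BJ)/def2-SVP in the gas phase.

Where does the count begin? The separated molecules have been the zero so far. The two partners also form a complex, and from that minimum the calculation has a 23.9 kcal/mol barrier in electronic energy above the complex of the two partners at ωB97M-V/def2-TZVP//B3LYP-D3(BJ)/def2-SVP in the gas phase. In free energy, that zero gives a 27.1 kcal/mol barrier in free energy (harmonic, 1 M) above the complex of the two partners at ωB97M-V/def2-TZVP//B3LYP-D3(BJ)/def2-SVP in the gas phase.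

Where does the step lead? The step has a -58.7 kcal/mol reaction energy in electronic energy between the separate, relaxed molecules of the two sides at ωB97M-V/def2-TZVP//B3LYP-D3(BJ)/def2-SVP in the gas phase. The blind forecast of -22.0 kcal/mol for the reaction energy in electronic energy between the separate, relaxed molecules of the two sides at ωB97M-V/def2-TZVP//B3LYP-D3(BJ)/def2-SVP in the gas phase was 36.7 kcal/mol too high. The path has a -52.8 kcal/mol reaction energy in electronic energy between the minima at the two ends of the path at ωB97M-V/def2-TZVP//B3LYP-D3(BJ)/def2-SVP in the gas phase. There is also a -58.5 kcal/mol reaction energy in electronic energy between the minima at the two ends of the path at B3LYP-D3(BJ)/def2-SVP in the gas phase.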